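I look at the drawn step: `CC(=O)S/C=C(/[C:3]([O-:8])=O)OC(=O)C.c1c(F)ccc(c1)[CH2:2][Br:1]>>O=C(C)O/C([C:3]([O:8][CH2:2]c1ccc(F)cc1)=O)=C\SC(=O)C.[Br-:1]`.

The forecaster pictured O8 attacking C2 from the back with bromide leaving. As drawn, the step is a substitution of halide by a carboxylate. I read two drawn changes and commit to them. O8-C2 forms. C2-Br1 breaks. The fluorine-bearing ring stays attached to C2 in the product.

Now the barrier, as the forecaster saw it. The forecaster judged the carboxylate a hard, strongly basic anion that should favour reaction. It reasoned that bromide was a far weaker base, so the step should release energy clearly. It thought the acyloxy group and the vinyl thioester unit would pull density away and lower the nucleophilicity somewhat. The forecaster expected a price too, because contacts that bind the two partners would be partly given up in reaching a collinear arrangement. It argued that the ring should help at C2 through overlap at the saddle point. The para fluorine was thought to matter little. The forecaster concluded with a single figure for the barrier.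

The lengths come next in that reasoning. The forecaster expected O8-C2 to be long at the transition state, beyond its final value. It also expected C2-Br1 to be stretched from its length in the reactant.

I leave the forecast there and turn to the calculation. Both energies and geometries were produced by OrbMol v2, which is a neural network potential. Gas-phase electronic energy is meant, counted from the two partners' complex, where nothing else is named.

How high is the step? The computation gives a 14.9 kcal/mol barrier. The blind guess of 12.0 kcal/mol for the barrier ended up 2.9 kcal/mol too low. The barrier comes from one starting conformer.

The geometry comes next, with the three reacting atoms. The computed structure shows an angle O8-C2-Br1 of 169° at the transition state.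

Now the bonds themselves. Bond orders (Wiberg) and charges come from GFN2-xTB. For the two bonds on the drawing, I read O8-C2 with a bond order of 0.31 in the transition state and C2-Br1 with a bond order of 0.48. One more bond is worth asking about, inside the carboxylate. Here I find C3-O8 with a bond order of 1.37.

Does charge move between the partners? The carboxylate has given up charge at the transition state. The fluorobenzyl bromide has taken up charge at the saddle point.

I take the forming bond now. My reference is O8-C2 measuring 1.44 Å at the product end. The saddle point has an O8-C2 length of 2.00 Å at the transition state. The forecast of 2.03 Å for O8-C2 turned out 0.03 Å too long.

One bond remains, the breaking one. My reference here is C2-Br1 measuring 1.98 Å in the path's first minimum. The saddle point has C2-Br1 measuring 2.51 Å in the transition structure. The forecast of 2.33 Å for C2-Br1 came out 0.18 Å too short. The potential approximates ωB97M-V/def2-TZVPD.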